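How high is the climb for taking this four-membered ring apart, and how far have its two breaking bonds gone at the top? Here is the step as drawn: `C[C@:8]1(Oc2ccccc2)[CH2:6][O:9][C:5]1=O>>C[C:8](Oc1ccccc1)=[C:5]=O.[CH2:6]=[O:9]`. The step drawn here, read from left to right, is a [2+2] cycloreversion of a beta-lactone to a ketene and a carbonyl compound.

Walk round the ring of the reactant with me. C8 carries a methyl group and a phenoxy group, and it is joined to C6, a methylene carbon. C6 is joined to O9, O9 to the carbonyl carbon C5, and C5 back to C8. Which bonds have to go? Two bonds break, C8-C6 and O9-C5, and they sit opposite each other in the ring. Of the ring bonds that stay, C8-C5 rises to a double bond and C6-O9 rises to a double bond.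

Does the path pause anywhere on the way? The path has a single stage. Now the geometry. The drawn ring starts with C8-C6 measuring 1.55 Å at the reactant end of the path and O9-C5 measuring 1.37 Å. At the saddle point you find lengths of 2.36 Å for C8-C6 and 1.96 Å for O9-C5 at the transition state.

How far has each bond come? One convention for you here: charges are IAO charges and bond orders are Wiberg bond orders in the IAO basis, at B3LYP-D3(BJ)/def2-SVP. In the calculation, C8-C6 has covered 74% of the way to its product bond order at the transition state, and O9-C5 has covered 72% of the way to its product bond order. Has either one gone further? At the transition state, C8-C6 and O9-C5 are about equally far along. The two bonds staying in the ring show a C8-C5 bond order of 1.33 at the transition state and a C6-O9 bond order of 1.53. Where does that leave the saddle point between reactant and products? The saddle point is late.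

So what does the climb cost? For all energies from here on, unless something else is named, barriers are counted from the reactant at its lowest located minimum and given in free energy (harmonic, 1 atm), in the gas phase, at ωB97M-V/def2-TZVP//B3LYP-D3(BJ)/def2-SVP. The calculation gives a barrier of 59.1 kcal/mol at ωB97M-V/def2-TZVP//B3LYP-D3(BJ)/def2-SVP in the gas phase, in free energy (harmonic, 1 atm), above the reactant at its lowest located minimum. Does a change of medium move it? At B3LYP-D3(BJ)/def2-SVP, in electronic energy, a conductor-like polarizable continuum model of acetonitrile in place of the gas phase moves the barrier, counted from the reactant at its lowest located minimum, by 0.5 kcal/mol: the two values count as about the same. And where does the step end? The two products close it with a reaction energy of 27.9 kcal/mol at ωB97M-V/def2-TZVP//B3LYP-D3(BJ)/def2-SVP in the gas phase, in free energy (harmonic, 1 atm), between the separate, relaxed molecules of the two sides.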